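`CC(C)(C)[C:4]([CH:8]=[CH2:6])=[CH2:5].N#C[C:3]#[CH:9]>>CC(C)(C)[C:4]1=[CH:8][CH2:6][C:3](C#N)=[CH:9][CH2:5]1`

`C[Si](C)(C)[C:4]([CH:8]=[CH2:6])=[CH2:5].N#C[C:3]#[CH:9]>>C[Si](C)(C)[C:4]1=[CH:8][CH2:6][C:3](C#N)=[CH:9][CH2:5]1`

Each of the two reactions drawn here, read from left to right, is a Diels-Alder reaction with an alkyne as the dienophile.

Same in the tert-butyl member and the trimethylsilyl member: the alkyne, with C3 and C9 joined by a triple bond, a cyano group on C3 and a hydrogen on C9. Same too: the four-carbon diene chain, with double bonds C4-C5 and C6-C8 linked through C8-C4. Two bonds form in both reactions, C6-C3 and C5-C9, so each diene end picks up one alkyne carbon. No bond breaks outright. C4-C5 drops to a single bond, C6-C8 drops to a single bond, C8-C4 rises to a double bond, and C3-C9 ends up as a double bond.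

The one thing changed is the group on C4. In the tert-butyl member it is a central carbon carrying three methyl groups; in the trimethylsilyl member, a silicon carrying three methyl groups. C4 itself forms neither new bond, but it sits directly next to C5, which does.

Each product is a six-membered ring running C4, C8, C6, C3, C9, C5, with ring double bonds C8-C4 and C3-C9 and methylene carbons at C5 and C6. The cyano group is on C3 and the varied group on C4, three bonds apart either way round the ring.

The level and the medium stay the same throughout: B3LYP-D3(BJ)/def2-SVP, in the gas phase; either member's barrier starts from the separated molecules; at 1.0 kcal/mol or less a gap counts as too close to call; both kinds of energy rest on the geometries computed at B3LYP-D3(BJ)/def2-SVP, and the harmonic frequencies are computed there too; for the free energies every molecule counts as an ideal gas at 1 atm and 298.15 K; two freely moving molecules have become one body at the saddle point, which trades translation and rotation for vibration, and the free energy counts this trade where the electronic energy does not.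

In electronic energy the barrier is 10.3 kcal/mol for the tert-butyl member and 11.5 kcal/mol for the trimethylsilyl member, a gap of 1.2 kcal/mol with the tert-butyl member as the lower.

In free energy, the tert-butyl member has a barrier of 22.4 kcal/mol and the trimethylsilyl member one of 22.9 kcal/mol, a gap of 0.5 kcal/mol: too close to call.

Between electronic energy and free energy the two barriers move by +12.1 kcal/mol (the tert-butyl member) and +11.4 kcal/mol (the trimethylsilyl member); the gap between the two, counted as the trimethylsilyl member's barrier less the tert-butyl member's, changes from +1.2 kcal/mol to +0.5 kcal/mol, by 0.7 kcal/mol.

Across 97 counted pairs of 133 reactions in this class, the median size of a barrier's move is 12.4 kcal/mol, that of a gap's move 0.3 kcal/mol; 0.7 kcal/mol or less is the move of eight gaps in ten; the order that is called in electronic energy, in 62 pairs, stands in free energy in 57, is turned round in none and is too close to call in 5; this pair is one of those counted.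

Turning to a further pair of the class, what the gap is in electronic energy serves as the estimate in free energy, and eight of ten stay within 0.7 kcal/mol of that; the barriers themselves move at least twice as far: 12.4 kcal/mol in the median against 0.3 kcal/mol; what is counted is what the change of the kind of energy does to a pair's gap, not the error of the harmonic treatment.

Here the gap moves by 0.7 kcal/mol, which is within the allowance of 0.7 kcal/mol; and the order that is called in electronic energy cannot be called in free energy.

How often such an estimate holds was counted on some computed cases of the class; for further cases it may hold less often.

Outside that comparison, on the same geometries, the more reliable ωB97M-V/def2-TZVP gives electronic barriers of 17.6 kcal/mol for the tert-butyl member and 18.0 kcal/mol for the trimethylsilyl member.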